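Exam question: trace the step `c1ccc(C[S@:1]([S:8][CH3:6])=[O:5])cc1>>[CH2:6]=[S:8].c1ccc(C[S:1][OH:5])cc1` from the reactant end of the path to the product end, bond by bond.

Answer: H6-O5 has to be made, and H6-C6 and S8-S1 have to be broken. As drawn, from left to right, this step is a syn elimination of a thiosulfinate over five centres, giving a thiocarbonyl compound and a sulfenic acid. In the drawn reactant, S1 carries three groups: the benzyl group, the oxygen O5 and the sulfur S8. S8 in turn carries the methyl group, whose carbon is C6, and H6 is one of the hydrogens of that methyl group. S1-O5 drops to a single bond, and C6-S8 rises to a double bond. The hydrogen H6 moves from C6 to O5. The pair C6 and S8 leaves as the thiocarbonyl compound. S1 keeps the benzyl group and O5 and becomes the sulfur of the sulfenic acid, in which O5 bears the former H6. The reacting atoms H6, O5, S1, S8 and C6 form a ring of five atoms at the transition state.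

Two conventions govern what comes next. Unless something else is named, barriers are counted from the minimum at the reactant end of the path and given in electronic energy, in the gas phase, at B3LYP-D3(BJ)/def2-SVP. The bond orders are of Wiberg's kind, in the IAO basis and the charges are IAO charges.

The atoms to watch on the climb are H6, O5 and S8: at 24% of the stretch of the path in which the bonds change, the electronic energy at B3LYP-D3(BJ)/def2-SVP in the gas phase is 7.5 kcal/mol above the minimum at the reactant end of the path, with H6-O5 at 1.68 Å (bond order 0.11), H6-C6 at 1.12 Å (0.83), S8-S1 at 2.49 Å (0.63).

Where does the transition state lie? 50% of the stretch of the path in which the bonds change lies before the transition state. Judged by how far the bond changes have come at the transition state, 58% on average (under 40% early, over 60% late), the transition state is central; the per cent of the stretch says where it lies on the way, which is another measure.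

How high is that transition state? The calculation finds an 18.9 kcal/mol barrier at B3LYP-D3(BJ)/def2-SVP in the gas phase, in electronic energy, above the minimum at the reactant end of the path. Beside it stands a 29.8 kcal/mol barrier at ωB97M-V/def2-TZVP//B3LYP-D3(BJ)/def2-SVP in the gas phase, in electronic energy, above the minimum at the reactant end of the path. The path runs in one stage.

Do the two bonds at H6, namely H6-C6 and H6-O5, change one after the other or together? Along the path H6-C6 and H6-O5 change together. At the transition state, H6-C6 and H6-O5 are about equally far along. For the three drawn bonds, H6-O5 is half changed at 48% of the stretch of the path in which the bonds change, H6-C6 is half changed at 48% of that stretch and S8-S1 is half changed at 49% of that stretch.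

Beyond the transition state, the atoms to look at are again H6, O5 and S8: at 75% of the stretch of the path in which the bonds change, the electronic energy at B3LYP-D3(BJ)/def2-SVP in the gas phase is 16.0 kcal/mol above the minimum at the reactant end of the path, with H6-O5 at 1.01 Å (bond order 0.73), H6-C6 at 1.79 Å (0.13), S8-S1 at 2.70 Å (0.25). The step has a reaction energy of 14.1 kcal/mol at B3LYP-D3(BJ)/def2-SVP in the gas phase, in electronic energy, between the minima at the two ends of the path. The def2-SVP basis is too small for the bonds of oxidised sulfur. This step's reaction energy is better taken from ωB97M-V/def2-TZVP, which on the same geometries gives +23.0 kcal/mol.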